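`CC[C@:6](CC(=O)C(F)(F)F)([CH2:8]C)[S@:7](C)=[O:1]`

C6 carries two ethyl groups, a methylene group bonded to the carbonyl carbon of a trifluoromethyl ketone, and the sulfur S7 of a methyl sulfoxide; C8 is the methylene carbon of one of the two ethyl groups, and H8 is one of its two hydrogens: `CC[C@:6](CC(=O)C(F)(F)F)([CH2:8]C)[S@:7](C)=[O:1]>>CC/[C:6](CC(=O)C(F)(F)F)=[CH:8]\C.C[S:7][OH:1]`. The step drawn here, read from left to right, is a sulfoxide syn elimination. The left side is a single molecule, in which S7 is bonded to C6, to a methyl group and to the oxygen O1. The right side holds two molecules. One is the alkene `C/[CH:8]=[C:6](\CC)CC(=O)C(F)(F)F`, a trifluoromethyl ketone with a carbon-carbon double bond between C6 and C8. The other is `C[S:7][OH:1]`, methanesulfenic acid, in which S7 carries the methyl group and a hydroxyl group made up of O1 and the former H8. Two bonds break, C6-S7 and H8-C8, and one bond forms, H8-O1. H8 passes from C8 to O1, and S7 leaves its partner C6. C8-C6 rises to a double bond. The sulfur-oxygen bond, drawn double on the left, is drawn single on the right. In the alkene, C6 bears the second ethyl group and the methylene group of the ketone chain, while C8 bears a methyl group and one hydrogen. As drawn, the ethyl group on C6 and the methyl group on C8 stand cis across the double bond. The comparison is of electronic energies in the gas phase; a reaction energy is the difference between the separate, relaxed molecules of the two sides; the geometries come from B3LYP-D3(BJ)/def2-SVP and stay the same at both levels. From M06-2X/def2-TZVP to ωB97M-V/def2-TZVP this step's reaction energy goes from 14.8 kcal/mol to 16.9 kcal/mol: the reaction energy shifts by +2.1 kcal/mol. Among the 87 steps counted for this class, the median shift is +1.9 kcal/mol and eight of ten fall between +1.5 kcal/mol and +2.3 kcal/mol; this step, one of those counted, lies inside that span. For a further step of this class, add 1.9 kcal/mol to the value at M06-2X/def2-TZVP, and the result estimates that step's reaction energy at ωB97M-V/def2-TZVP, give or take 0.4 kcal/mol, as far as that span reaches from the median; it is the shift's spread that the margin measures: how near either level comes to the true value is another matter. For this step the rule yields 14.8 kcal/mol plus 1.9 kcal/mol, that is 16.7 kcal/mol; at ωB97M-V/def2-TZVP the calculation gives 16.9 kcal/mol, 0.2 kcal/mol away, inside the margin.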